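On the board we have `N#CC[N:7]=[N+:8]=[N-:5].CC(C)(C)OC[C:2]#[CH:1]>>CC(C)(C)OC[c:2]1[n:7](CC#N)[n:8][n:5][cH:1]1`. Two bonds have to be made, N7-C2 and N5-C1, and none is drawn as breaking. N7-N8, N8-N5 and C2-C1 all remain in the product, but each of them is drawn differently there. On the left, N7-N8 and N8-N5 are both drawn double, with a formal plus on N8 and a formal minus on N5, and C2-C1 is a triple bond. On the right, the formal charges are gone.

Let us read the substituents off the drawing. N7 bears the cyanomethyl group, C2 bears the tert-butoxymethyl group, and C1 bears hydrogen. N7 is joined to C2 in the product, so these two substituents end up on neighbouring ring atoms.

The step drawn here, read from left to right, is a 1,3-dipolar cycloaddition of an azide to an alkyne.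

In the calculation, the reacting atoms at the saddle point form a ring of five atoms. We find that saddle point and the minima on both sides by optimisation at B3LYP-D3(BJ)/def2-SVP, and every other level we discuss is a single point on those geometries. So we have two questions for the board. How high is this saddle point at each level? And how far apart are the numbers from one level to the next?

The level is B3LYP-D3(BJ)/def2-SVP in the gas phase, the energies are given in electronic energy and a barrier is counted from the separated molecules, unless something else is named. We begin with the level that supplied the geometries, where the step has a barrier that comes to 6.3 kcal/mol above the separated molecules, in electronic energy at B3LYP-D3(BJ)/def2-SVP in the gas phase. Now we keep all of those geometries and change the basis set. On those geometries the step has a barrier that comes to 11.6 kcal/mol above the separated molecules, in electronic energy at B3LYP-D3(BJ)/def2-TZVP//B3LYP-D3(BJ)/def2-SVP in the gas phase. Next comes a different functional name on the same geometries, and here the step has a barrier that comes to 15.6 kcal/mol above the separated molecules, in electronic energy at ωB97X-D/def2-TZVP//B3LYP-D3(BJ)/def2-SVP in the gas phase.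

Now we look at the far end of the path, the product against the separated molecules. The level of the geometries gives a reaction energy that comes to -80.9 kcal/mol between the separate, relaxed molecules of the two sides, in electronic energy at B3LYP-D3(BJ)/def2-SVP in the gas phase. On the same geometries, the next level gives a reaction energy that comes to -71.5 kcal/mol between the separate, relaxed molecules of the two sides, in electronic energy at B3LYP-D3(BJ)/def2-TZVP//B3LYP-D3(BJ)/def2-SVP in the gas phase. The last level, again on those geometries, gives a reaction energy that comes to -78.3 kcal/mol between the separate, relaxed molecules of the two sides, in electronic energy at ωB97X-D/def2-TZVP//B3LYP-D3(BJ)/def2-SVP in the gas phase.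

Back to the saddle point, and we set each of the other levels against the level of the geometries. Going from B3LYP-D3(BJ)/def2-SVP to B3LYP-D3(BJ)/def2-TZVP//B3LYP-D3(BJ)/def2-SVP, in electronic energy in the gas phase, raises the barrier, counted from the separated molecules, by 5.3 kcal/mol. In the same way, going from B3LYP-D3(BJ)/def2-SVP to ωB97X-D/def2-TZVP//B3LYP-D3(BJ)/def2-SVP, in electronic energy in the gas phase, raises the barrier, counted from the separated molecules, by 9.3 kcal/mol.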